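Let us begin with what the forecaster could see: the two structures, the bonds that change, the level and the medium. What it could not see was any number from the calculation. So we put on the board what it had: `CCC[NH2+:9][BH3-:3].COC[CH:4]=[O:5]>>CCC[NH:9][BH2:3].COC[CH2:4][OH:5]`. As drawn, from left to right, this step is a transfer of two hydrogens from an amine borane to a carbonyl group. Partner A is `[BH3-:3][NH2+:9]CCC`, which bears B3, H3, H9 and N9, and partner B is `COC[CH:4]=[O:5]`, which bears C4 and O5.

Let us read the drawing slowly. N9 carries the propyl group, H9 and a bond to B3, and B3 carries H3. C4 carries the methoxymethyl group and a double bond to O5. Two bonds form, H9-O5 and H3-C4. Two bonds break, H9-N9 and B3-H3. C4-O5 drops to a single bond.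

The forecaster reasoned that the methoxymethyl group would make C4 slightly more receptive to hydride. It reasoned that the propyl group would make the hydride on boron a little richer and the proton on nitrogen a little less acidic. It judged that these effects would roughly balance. The forecaster reasoned that two molecules combining into one ordered arrangement would pay an entropic penalty in free energy. The forecaster concluded that the barrier would be an electronic cost plus that penalty. The forecaster pictured H3 roughly midway between B3 and C4, with both of those bonds about equally long. The forecaster expected a central transition state, with the bond changes reasonably balanced.

Now we turn to the calculation and the path itself. The path has a single stage, and its saddle point carries a single imaginary frequency of 715i cm-1.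

We start with the hydrogen moving between boron and carbon. On the boron side we begin from a B3-H3 distance of 1.23 Å at the reactant end of the path, and the saddle point has a B3-H3 distance of 1.38 Å at the transition state. The forecast of 1.40 Å for B3-H3 came out 0.02 Å too long, which counts as a hit. On the carbon side our yardstick is an H3-C4 distance of 1.11 Å at the product end of the path, set against an H3-C4 distance of 1.38 Å at the transition state. The forecast of 1.40 Å for H3-C4 came out 0.02 Å too long, which counts as a hit. The other hydrogen stands between N9 and O5, with an H9-N9 distance of 1.14 Å and an H9-O5 distance of 1.37 Å.

Energies come next. The setting, unless another is named: free energy (low modes after Grimme, 1 M), ωB97M-V/def2-TZVP//B3LYP-D3(BJ)/def2-SVP, the gas phase, with a barrier measured from the separated molecules. The climb comes out as a 16.2 kcal/mol barrier above the separated molecules, in free energy (low modes after Grimme, 1 M) at ωB97M-V/def2-TZVP//B3LYP-D3(BJ)/def2-SVP in the gas phase. The blind forecast of 23.0 kcal/mol for the barrier in free energy (low modes after Grimme, 1 M) above the separated molecules at ωB97M-V/def2-TZVP//B3LYP-D3(BJ)/def2-SVP in the gas phase came out 6.8 kcal/mol too high. Beyond the saddle point the calculation places a reaction energy that comes to -23.4 kcal/mol between the separate, relaxed molecules of the two sides, in free energy (low modes after Grimme, 1 M) at ωB97M-V/def2-TZVP//B3LYP-D3(BJ)/def2-SVP in the gas phase.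

What does it cost to bring each partner into its shape at the saddle point? The electronic distortion energy of partner B at B3LYP-D3(BJ)/def2-SVP in the gas phase, 15.2 kcal/mol, is smaller than that of partner A, 20.1 kcal/mol. Once they are in those shapes, the two partners meet with an electronic interaction energy of -36.9 kcal/mol between the two distorted partners at the transition state at B3LYP-D3(BJ)/def2-SVP in the gas phase. And how do the frontier orbitals line up? We write the HOMO of partner A at -7.3 eV at B3LYP-D3(BJ)/def2-SVP next to the LUMO of partner B at -1.1 eV at B3LYP-D3(BJ)/def2-SVP. The gap from the HOMO of partner B to the LUMO of partner A at B3LYP-D3(BJ)/def2-SVP, 7.3 eV, is larger than the gap from the HOMO of partner A to the LUMO of partner B at B3LYP-D3(BJ)/def2-SVP, 6.2 eV.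

Before we look at the atoms, we fix our terms: charges are IAO charges and bond orders are Wiberg bond orders in the IAO basis, at B3LYP-D3(BJ)/def2-SVP. Let us take the charges atom by atom, each at the reactant end and then at the saddle point. The board takes H3 with a charge of -0.06 e at the reactant end of the path beside H3 with a charge of 0.04 e at the transition state. Under that we write B3 with a charge of -0.36 e at the reactant end of the path beside B3 with a charge of -0.17 e at the transition state. On the carbonyl oxygen we have O5 with a charge of -0.40 e at the reactant end of the path beside O5 with a charge of -0.55 e at the transition state.

Between the heavy atoms the saddle point shows a C4-O5 bond order of 1.36 and a B3-N9 bond order of 0.91.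

How far have the four bonds come? For H3, B3-H3 has covered 48% of the way to its product bond order, and H3-C4 has covered 46% of the way to its product bond order. For H9, H9-N9 has covered 28% of the way to its product bond order, and H9-O5 has covered 29% of the way to its product bond order. On average the four forming and breaking bonds stand at 38% of their change in bond order. Across the four bonds the board shows a synchronicity of 0.84 at the transition state. That leaves the look of the saddle point as a whole: the blind forecast that the transition state would be central does not hold: the saddle point is early.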